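`F[C:7]([CH:4]=[CH2:8])=[CH2:2].C1CC1[CH:3]=[O:1]`

C2-C3 forms between the methylene carbon C2 of the diene and the carbonyl carbon C3 of the aldehyde, and C8-O1 forms between the methylene carbon C8 at the other end of the diene and the carbonyl oxygen O1. In the same step C2-C7 drops to a single bond, C4-C8 drops to a single bond, C3-O1 drops to a single bond and C7-C4 rises to a double bond; no bond breaks. The whole change is drawn as `F[C:7]([CH:4]=[CH2:8])=[CH2:2].C1CC1[CH:3]=[O:1]>>F[C:7]1=[CH:4][CH2:8][O:1][C@H:3](C2CC2)[CH2:2]1`. The diene is `F[C:7]([CH:4]=[CH2:8])=[CH2:2]`, a butadiene with a fluorine atom on C7. C7 and C4 are its two inner carbons, and C4 carries one hydrogen. C2 and C8 are its two terminal methylene carbons. The fluorine therefore stands on a carbon directly bonded to C2, while C4 lies between C7 and C8. The aldehyde is `C1CC1[CH:3]=[O:1]`, cyclopropanecarbaldehyde. Its carbonyl carbon C3 carries O1, one hydrogen and a cyclopropyl group, so the three-membered ring is attached directly to a reacting atom. O1 carries no substituent. At the transition state the reacting atoms C2, C3, O1, C8, C4 and C7 form a ring of six atoms, and the approach is exo. The product is `F[C:7]1=[CH:4][CH2:8][O:1][C@H:3](C2CC2)[CH2:2]1`, a dihydropyran. Going round its six-membered ring from the oxygen, the atoms run O1, C3, C2, C7, C4, C8. The fluorine remains on C7, which is now one of the two alkene carbons of the ring, with C4 as its partner. The cyclopropyl group remains on C3, a stereocentre in the product that lies between O1 and C2, and its three-membered ring is drawn intact. C2 and C8 are now ring methylene groups, C2 between C3 and C7, and C8 between C4 and O1.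

54 reactions that we have computed ourselves make up a card of this reaction's class: each, as drawn, a hetero-Diels-Alder reaction of a diene with a heterodienophile, each with a path that joins its two ends; all of them are computed here along the path that takes the exo approach, form pairings other than those of a cyclopentadiene, a furan, butadiene or a 1-substituted open-chain diene with an aliphatic aldehyde, and have 7 to 10 non-hydrogen atoms in all. At ωB97M-V/def2-TZVP//B3LYP-D3(BJ)/def2-SVP in the gas phase, all energies are electronic; a barrier counts from the separated molecules. From 19.9 kcal/mol to 29.4 kcal/mol run the middle eight tenths of the card's barriers; the median of all is 22.3 kcal/mol. How far such an estimate carries, the members show: left out in turn and given the median of the others, they are missed by 2.8 kcal/mol on the mean; for 52% of them the estimate lies within two kcal/mol. For this reaction the estimate, the median of the other members, is 22.3 kcal/mol. Computed for this reaction itself, the barrier is 28.6 kcal/mol. Against the card's middle eight tenths this barrier lies inside the span. The estimate came out 6.3 kcal/mol too low, a miss larger than the card's mean error of 2.8 kcal/mol. At the saddle point, C2-C3 measures 1.74 Å to 2.08 Å in eight of ten of the card's reactions, 1.95 Å by the card's estimate and 2.05 Å in the calculation; C8-O1 measures 2.00 Å to 2.30 Å in eight of ten of the card's reactions, 2.19 Å by the card's estimate and 2.01 Å in the calculation. Judged by how far the bond changes have come, the transition state is central.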